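Student: What happens to the bonds in this step, what barrier do two kinds of calculation give for it, and what should I allow for on a next step like it?

Tutor: Start with what is drawn, `C[O:2][CH:4](C)/[N:9]=[CH:3]/N>>C[O:2][CH:3](N)/[N:9]=[CH:4]/C`. On the left, C4 carries four neighbours: the oxygen O2 of a methoxy group, a methyl group, a hydrogen and N9. N9 stands next to C4 and bears no hydrogen of its own; a single bond joins it to C4 and a double bond joins it to C3. C3 carries a hydrogen and an amino group. The reactant is therefore an open chain with one carbon-nitrogen double bond, and its methoxy group stands on the carbon on the other side of N9 from the amino group. This step has a class as well.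

By its class are meant the steps of two public data sets, computed anew, that share its pattern of bonds formed, broken and changed in order between the same elements.

Now follow the atoms. C3 and C4 both stand on N9, and O2 is bonded to C4 alone. In this step O2 passes across N9 from C4 to C3. The C4-O2 bond breaks and the C3-O2 bond forms. C3-N9 drops to a single bond, and C4-N9 rises to a double bond. The hydrogens stay where they are drawn, and the methyl carbon of the methoxy group stays on O2. At the saddle point, O2, C3, N9 and C4 form a ring of four atoms. What is new in the product is the methoxy group on C3, which now bears that group, the amino group and a hydrogen, while C4, with its methyl group and hydrogen, has the double bond to N9.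

Gas phase, electronic energies, barriers from the minimum at the reactant end of the path; the geometries come from B3LYP-D3(BJ)/def2-SVP. The barrier of this step: 56.1 kcal/mol at M06-2X/def2-TZVP; 51.7 kcal/mol at ωB97M-V/def2-TZVP; the move, -4.4 kcal/mol. Over 72 steps of the class, computed alike, that change has a median of -3.7 kcal/mol; its middle eight tenths run from -4.5 kcal/mol to -2.5 kcal/mol: this step lies inside that span. The barrier at M06-2X/def2-TZVP with the class's median added came within 1.2 kcal/mol of the barrier at ωB97M-V/def2-TZVP in eight of ten or more of these steps: allow for as much on a next step of the class. On this step itself 56.1 kcal/mol with the median added gives 52.4 kcal/mol, 0.7 kcal/mol from the 51.7 kcal/mol at ωB97M-V/def2-TZVP: within that allowance; taken as it is, the barrier at M06-2X/def2-TZVP misses that at ωB97M-V/def2-TZVP by 4.4 kcal/mol; this step is itself among the 72 steps counted.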